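The forecaster's first thought on seeing the two structures on our board is a cycloaddition, and it expected both new bonds to close within one transition state. Let us write down what is drawn before we go on. Partner A is `N#C[C:7]#[N+:5][O-:3]`, which bears O3, N5 and C7, and partner B is `CC(=O)/[CH:9]=[CH:1]/N(C)C`, which bears C1 and C9. The whole step is `N#C[C:7]#[N+:5][O-:3].CC(=O)/[CH:9]=[CH:1]/N(C)C>>CC(=O)[C@H:9]1[O:3][N:5]=[C:7](C#N)[C@@H:1]1N(C)C`. In the product, C7 is joined to C1 and O3 is joined to C9, so a five-membered ring closes. The cyano group stands on C7, the dimethylamino group on C1 and the acetyl group on C9.

Now the reasoning behind the guesses. The forecaster reasoned that the cyano group would make the three-atom partner hungry for electrons, and that its empty orbital would be concentrated on C7. It reasoned that the amino group would push density through C1 onto C9. The forecaster judged that this orientation would pair C7 with the amino-bearing carbon and the oxygen with the carbon that should already be rich in electrons. Neither contact was expected to use the polarisation to the full. The carbon-carbon contact was expected to be somewhat tighter than the carbon-oxygen contact at the saddle point. The forecaster thought that the oxygen end would be reluctant to bond to such a carbon. The barrier should then be low for a reaction of this kind, though the forecaster thought that the orientation would keep it from being very low. Both new bonds should still be long, and the forecaster concluded that the ring would be far from closed.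

We turn to the optimised saddle point, where the reacting atoms form a ring of five atoms and the carbonyl of the acetyl group is s-cis to the reacting double bond beside it. We begin with the carbon-carbon contact, and the geometry shows a C7-C1 distance of 2.15 Å at the transition state. The forecast of 2.22 Å for C7-C1 came out 0.07 Å too long, which counts as a hit. For the contact to oxygen we find an O3-C9 distance of 2.22 Å. On that second length, the forecast of 2.38 Å for O3-C9 came out 0.16 Å too long.

How far have the bonds come at this geometry? A word on bookkeeping: bond orders are Wiberg bond orders in the IAO basis and charges are IAO charges, at B3LYP-D3(BJ)/def2-SVP. By that count, C7-C1 has made 35% of its change in bond order at the transition state, and O3-C9 has made 29% of its change in bond order. Across the pair, on average the two forming bonds stand at 32% of their change in bond order. As for where the saddle point lies on the path, the blind forecast that the transition state would be early holds: the saddle point is early.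

What is left on the board is the height of the climb. Our convention: barriers are counted from the separated molecules; unless something else is named they are given in electronic energy, in the gas phase, at ωB97M-V/def2-TZVP//B3LYP-D3(BJ)/def2-SVP. At the geometry's own level the calculation splits the energy between the two molecules: the 30.3 kcal/mol of electronic energy to distort partner A, the 7.6 kcal/mol of electronic energy to distort partner B and the electronic interaction energy of -25.3 kcal/mol between them add up to the barrier of 12.6 kcal/mol in electronic energy above the separated molecules at B3LYP-D3(BJ)/def2-SVP in the gas phase. With the better energy on the same geometry we arrive at a barrier in electronic energy above the separated molecules at ωB97M-V/def2-TZVP//B3LYP-D3(BJ)/def2-SVP in the gas phase that comes to 16.3 kcal/mol. Set against this number, the blind forecast of 9.0 kcal/mol for the barrier in electronic energy above the separated molecules at ωB97M-V/def2-TZVP//B3LYP-D3(BJ)/def2-SVP in the gas phase came out 7.3 kcal/mol too low.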